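`N#C[C:2]1=[CH:9]C[CH:6]=[CH:1]1.COC[CH:3]=[S:5]`

What becomes of the two new bonds of this cycloaddition when one group on C3 is exchanged?

The methoxymethyl member is drawn as `N#C[C:2]1=[CH:9]C[CH:6]=[CH:1]1.COC[CH:3]=[S:5]>>COC[C@@H:3]1[C@@H:6]2C[C@@H:9]([C:2](C#N)=[CH:1]2)[S:5]1`. The diene `N#C[C:2]1=[CH:9]C[CH:6]=[CH:1]1` meets `COC[CH:3]=[S:5]`, and the two ends of its carbon-sulfur double bond add across C6 and C9. C6-C3 forms and C9-S5 forms in the same step. C3-S5, C1-C6 and C2-C9 each drop to a single bond, and C1-C2 rises to a double bond.

The oxazol-2-yl member starts from the same diene and from `[S:5]=[CH:3]c1ncco1`. The methoxymethyl group and the oxazol-2-yl group each stand on C3, an atom that gains a bond, next to S5, the other atom of the pair. Two questions are open. What does the exchange do to the barrier? And what does it do to each new bond at the transition state?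

The barrier comes up now. Unless something else is named, barriers are counted from the separated molecules and given in electronic energy, in the gas phase, at ωB97M-V/def2-TZVP//B3LYP-D3(BJ)/def2-SVP. In the calculation, from the oxazol-2-yl member to the methoxymethyl member the barrier in electronic energy above the separated molecules at ωB97M-V/def2-TZVP//B3LYP-D3(BJ)/def2-SVP in the gas phase goes up by 1.1 kcal/mol, from 4.5 kcal/mol to 5.6 kcal/mol.

In each member the reacting atoms form a ring of six atoms at the transition state, and the shape is exo. The exchanged group stands on C3. The bond to ask about next is C6-C3, the one that C3 gains. How long is it in each member? In the optimised structures, C6-C3 at the transition state of the methoxymethyl member, 2.28 Å, is shorter than that bond at the transition state of the oxazol-2-yl member, 2.42 Å.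

Then the other new bond, the one that S5 gains: how long is that? C9-S5 at the transition state of the methoxymethyl member, 2.54 Å, is longer than that bond at the transition state of the oxazol-2-yl member, 2.31 Å.

Lengths are one measure of these bonds, and bond orders are another. By bond order is meant the Wiberg bond order in the IAO basis, at B3LYP-D3(BJ)/def2-SVP. How far have the two forming bonds come on that scale? The mean share of their change in bond order that the two forming bonds have made at the transition state of the oxazol-2-yl member, 36%, and that at the transition state of the methoxymethyl member, 32%, are about the same.

How evenly do they share that change? The synchronicity at the transition state of the oxazol-2-yl member, 0.74, is smaller than that at the transition state of the methoxymethyl member, 0.98. Taking each member in turn, C6-C3 and C9-S5 are about equally far along at the transition state of the methoxymethyl member, while at the transition state of the oxazol-2-yl member, C6-C3 is less advanced than C9-S5. Along the path, the transition state is early in both members.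

Where does each step end? By the computed energies, the reaction energy in electronic energy between the separate, relaxed molecules of the two sides at ωB97M-V/def2-TZVP//B3LYP-D3(BJ)/def2-SVP in the gas phase for the oxazol-2-yl member, -32.8 kcal/mol, is higher than that for the methoxymethyl member, -35.4 kcal/mol.

Does a second level of theory tell the two barriers apart? Here the calculation finds that the barrier in electronic energy above the separated molecules at B3LYP-D3(BJ)/def2-SVP in the gas phase for the oxazol-2-yl member, -0.7 kcal/mol, and that for the methoxymethyl member, -0.6 kcal/mol, are about the same.

Does the barrier at the first level go along with the C9-S5 distance?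

In this pair the lower barrier in electronic energy above the separated molecules at ωB97M-V/def2-TZVP//B3LYP-D3(BJ)/def2-SVP in the gas phase goes with the shorter C9-S5 distance at the transition state.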